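I start at the reactant end, where every bond still stands as drawn on the left. I write the step down: `CC/[CH:5]=[N+:7](/C)[CH2-:2].c1coc([C:1]#[CH:8])n1>>CC[C@@H:5]1[N:7](C)[CH2:2][C:1](c2ncco2)=[CH:8]1`.

The step drawn here, read from left to right, is a 1,3-dipolar cycloaddition of an azomethine ylide to an alkyne.

The left partner is `CC/[CH:5]=[N+:7](/C)[CH2-:2]`. N7 is drawn with a formal positive charge, a double bond to C5 and a single bond to C2. C2 is a methylene end with a formal negative charge. C5 carries an ethyl group and one hydrogen, and N7 carries a methyl group. The second partner is `c1coc([C:1]#[CH:8])n1`. C1 and C8 share a triple bond. C8 carries one hydrogen, and C1 carries an oxazole ring. The drawn product is `CC[C@@H:5]1[N:7](C)[CH2:2][C:1](c2ncco2)=[CH:8]1`.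

Two bonds form: C5-C8 and C2-C1. C5, N7, C2, C1 and C8 now make a ring of five atoms. C5-N7 drops to a single bond. C8-C1 is drawn triple on the left and double on the right. The two formal charges are gone. The ethyl group stays on C5, the oxazole ring stays on C1, and the methyl group stays on N7. Nothing leaves: every atom of both partners stands in the product. That is what the drawing tells me, and I commit to it. It gives me bonds and charges and leaves the energies open.

The path is what I follow now, from the reactant end toward the product end. I settle my conventions here: unless the sentence names something else, read every energy as electronic energy at B3LYP-D3(BJ)/def2-SVP in the gas phase and every barrier as measured from the complex of the two partners. Also, the bond orders are of Wiberg's kind, in the IAO basis.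

Where does the transition state lie? The transition state lies at 19% of the stretch of the path in which the bonds change. At that place I look at C5-C8 and C2-C1. At 19% of the stretch of the path in which the bonds change, the electronic energy at B3LYP-D3(BJ)/def2-SVP in the gas phase is 2.1 kcal/mol above the complex of the two partners, with C5-C8 at 2.41 Å (bond order 0.22), C2-C1 at 2.71 Å (0.13).

How high is the barrier? The calculation gives a 2.1 kcal/mol barrier above the complex of the two partners, in electronic energy at B3LYP-D3(BJ)/def2-SVP in the gas phase. Beside it stands a 3.0 kcal/mol barrier above the complex of the two partners, in electronic energy at ωB97M-V/def2-TZVP//B3LYP-D3(BJ)/def2-SVP in the gas phase.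

How far have the two forming bonds come at the transition state? Early or late is judged here by the bond orders: on average the two forming bonds have come 15% of their way at the transition state (early under 40%, late over 60%), which makes it early; the place on the way, in per cent of the stretch, is a second measure. The path has a single stage.

I stay with C5-C8 and C2-C1 and move on along the path. At 49% of the stretch of the path in which the bonds change, the electronic energy at B3LYP-D3(BJ)/def2-SVP in the gas phase is 8.2 kcal/mol below the complex of the two partners, with C5-C8 at 1.93 Å (bond order 0.67), C2-C1 at 2.34 Å (0.42). Now, the point at 49% of that stretch is not the path's end: its energy stands 73.0 kcal/mol above the minimum at the product end of the path. I close on a reaction energy that comes to -81.2 kcal/mol between the minima at the two ends of the path, in electronic energy at B3LYP-D3(BJ)/def2-SVP in the gas phase.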